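`C/[CH:4]=[CH:8]/CO.CC(C)[C:1](=[O:3])[O:9][OH:5]`

Take the two molecules in front of you and read them group by group. The double bond joins C4 and C8; C4 carries a methyl group and C8 carries a hydroxymethyl group. In the other molecule C1 carries an isopropyl group, a double bond to O3 and a single bond to O9, and the chain runs on through O9 and O5 to H5. Now write the whole change as drawn: `C/[CH:4]=[CH:8]/CO.CC(C)[C:1](=[O:3])[O:9][OH:5]>>C[C@H:4]1[C@H:8](CO)[O:5]1.CC(C)[C:1]([OH:3])=[O:9]`.

As drawn, from left to right, this step is an epoxidation of an alkene by a peracid (the Prilezhaev reaction).

Which bonds have to change? C4-O5 and C8-O5 form and close a three-membered ring. O5-O9 and O5-H5 break, and H5-O3 forms. C4-C8 drops to a single bond, O9-C1 rises to a double bond, and C1-O3 drops to a single bond.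

What could you forecast from these structures alone? The forecaster reasoned that the methyl and hydroxymethyl groups left the double bond modestly electron-rich and a favourable target for the oxygen. The forecaster expected the hydroxyl group to organise the transition state through contact with the peracid and to give some extra stabilisation. And the energy of the whole step? The forecaster reasoned that trading the weak oxygen-oxygen bond and the carbon-carbon pi bond for two strong carbon-oxygen bonds and a carboxylic acid should make the step run steeply downhill. The forecaster thought the three-membered ring would eat into that gain without cancelling it.

So how high is the climb? What follows is electronic energy at ωB97M-V/def2-TZVP on geometries from B3LYP-D3(BJ)/def2-SVP in the gas phase, with each barrier counted from the separated molecules, wherever nothing else is named. The calculation finds a barrier of 19.5 kcal/mol at ωB97M-V/def2-TZVP//B3LYP-D3(BJ)/def2-SVP in the gas phase, in electronic energy, above the separated molecules. The blind forecast of 14.0 kcal/mol for the barrier in electronic energy above the separated molecules at ωB97M-V/def2-TZVP//B3LYP-D3(BJ)/def2-SVP in the gas phase proved 5.5 kcal/mol too low.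

Now walk through the kinds of energy. The first stop is a barrier of 19.5 kcal/mol at ωB97M-V/def2-TZVP//B3LYP-D3(BJ)/def2-SVP in the gas phase, in electronic energy with zero-point energy, above the separated molecules. The enthalpy of activation is the difference in heat content between the saddle point and the separated molecules, with zero-point and thermal energy counted on top of the electronic energy. For this step you get a barrier of 19.3 kcal/mol at ωB97M-V/def2-TZVP//B3LYP-D3(BJ)/def2-SVP in the gas phase, in enthalpy, above the separated molecules. Free energy brings a barrier of 31.1 kcal/mol at ωB97M-V/def2-TZVP//B3LYP-D3(BJ)/def2-SVP in the gas phase, in free energy (harmonic, 1 atm), above the separated molecules. Treating the low modes differently gives a barrier of 32.4 kcal/mol at ωB97M-V/def2-TZVP//B3LYP-D3(BJ)/def2-SVP in the gas phase, in free energy (low modes after Grimme, 1 atm), above the separated molecules. Changing the standard state as well, you reach a barrier of 30.5 kcal/mol at ωB97M-V/def2-TZVP//B3LYP-D3(BJ)/def2-SVP in the gas phase, in free energy (low modes after Grimme, 1 M), above the separated molecules.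

What happens if you keep the structures and change the level? One set of structures, the saddle point and the minima on both sides as optimised at B3LYP-D3(BJ)/def2-SVP, gives a barrier in electronic energy above the separated molecules in the gas phase of 6.6 kcal/mol at B3LYP-D3(BJ)/def2-SVP, 23.6 kcal/mol at M06-2X/def2-TZVP, 16.5 kcal/mol at ωB97X-D/6-311+G(d,p), 17.1 kcal/mol at ωB97X-D/def2-SVP and 19.5 kcal/mol at ωB97M-V/def2-TZVP.

Last comes the medium. Going from the gas phase to the SMD (solvation model based on density) continuum model of acetonitrile at B3LYP-D3(BJ)/def2-SVP, in electronic energy, moves the barrier, counted from the separated molecules, by 0.9 kcal/mol: the two values count as about the same.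

Where does the step lead? The path has a reaction energy of -60.2 kcal/mol at ωB97M-V/def2-TZVP//B3LYP-D3(BJ)/def2-SVP in the gas phase, in electronic energy, between the minima at the two ends of the path. The blind forecast of -55.0 kcal/mol for the reaction energy in electronic energy between the separate, relaxed molecules of the two sides at ωB97M-V/def2-TZVP//B3LYP-D3(BJ)/def2-SVP in the gas phase proved 1.3 kcal/mol too low, which counts as a hit.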